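How high is the barrier when nitrous oxide adds across the double bond of cyclohexenyl acetate, and how far does that number shift from one setting to another?

Let us start with the bonds to make and to break, which can be read from the labels of the reaction: `[N-:1]=[N+:2]=[O:8].CC(=O)O[C:6]1=[CH:7]CCCC1>>CC(=O)O[C@:6]12CCCC[C@H:7]1[O:8][N:2]=[N:1]2`. O8-C7 forms and N1-C6 forms, and these are the two new bonds. O8-N2 drops to a single bond, and C7-C6 drops to a single bond. No bond breaks outright: every atom stays joined to the neighbours it started with.

Now look at each partner. Nitrous oxide is a chain of three atoms, N1, N2 and O8, with N2 in the middle. As drawn, N1 bears the formal negative charge and N2 the formal positive one. The two ends of the chain take up the new bonds, and N2 gains no bond to carbon. The other partner is a six-membered ring with one double bond, joining C6 and C7. C6 carries the oxygen of the acetate group, and C7 carries a hydrogen. The acetate group itself is a bystander in the drawing: none of its bonds changes.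

The drawn product places N1 on C6 and O8 on C7. The new ring has five members, C6, C7, O8, N2 and N1, and it is fused to the six-membered carbon ring at C6 and C7. The formal charges are gone, and the two nitrogens are joined by a double bond on both sides of the arrow. C6 ends up with four neighbours: the acetate oxygen, N1, C7 and a ring methylene.

All of this happens in one step, through one saddle point. There, the reacting atoms form a ring of five atoms. Now for the height of that saddle point.

Each number in a solvent rests on single points at the gas-phase geometries, in electronic energy at B3LYP-D3(BJ)/def2-SVP, and is set against the gas phase; the barrier is counted from the complex of the two partners; up to 0.5 kcal/mol counts as about the same.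

For the addition of nitrous oxide to the ring alkene, the calculation arrives at a barrier of 29.9 kcal/mol in the gas phase.

Acetonitrile lowers the barrier by 1.5 kcal/mol in the conductor-like model and lowers it by 1.9 kcal/mol in SMD.

Toluene lowers the barrier by 0.7 kcal/mol in the conductor-like model and lowers it by 0.8 kcal/mol in SMD.

Acetonitrile leaves the barrier 0.8 kcal/mol below where toluene leaves it, both in the conductor-like model.

The charges are IAO charges.

The labelled atoms are N1, N2 and O8 of nitrous oxide and C6 and C7 of the ring alkene, and at them O8-C7 and N1-C6 form while O8-N2 and C7-C6 drop to single bonds.

The labelled atoms bear 0.28 e less charge, whatever its sign, at the transition state than at the reactant end of the path.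

In every 100 steps computed alike whose labelled atoms bear over 0.10 e less charge, signs aside, at the transition state, acetonitrile in the conductor-like model lowers the barrier in 31, raises it in 33 and leaves it about the same in 36: this step belongs to the 31 with the lower barrier; in SMD acetonitrile lowers this step's barrier.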